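Which carbon of the alkyne ends up bonded to the carbonyl carbon of the ketene? Let us put both molecules on the board and stay with the drawings for a while. On the left we have the ketene `O=[C:5]=[C:2](F)F`, and on the right the alkyne `CC(C)(F)[C:6]#[CH:9]`. In the ketene, C5 is the carbonyl carbon and C2 is the carbon that carries the two fluorines. In the alkyne, C9 is the terminal carbon with its hydrogen, and C6 is the substituted carbon, bonded to the carbon that bears a fluorine and two methyl groups. The two carbons of each molecule are unlike, and that gives us a fork.

We can join these four carbons in two ways. Pairing C5 with the substituted carbon gives us `O=[C:5]=[C:2](F)F.CC(C)(F)[C:6]#[CH:9]>>CC(C)(F)[C:6]1=[CH:9][C:2](F)(F)[C:5]1=O`, where C5-C6 forms and C2-C9 forms. Pairing C5 with the unsubstituted carbon gives us `O=[C:5]=[C:2](F)F.CC(C)(F)[C:6]#[CH:9]>>CC(C)(F)[C:6]1=[CH:9][C:5](=O)[C:2]1(F)F`, where C5-C9 forms and C2-C6 forms. Either way the product carries a four-membered ring. On both drawings C2-C5 drops to a single bond, and C6-C9, triple in the alkyne, is double in the ring. In one product the carbonyl carbon is bonded to C6, and in the other the carbon with the two fluorines is.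

That leaves us with open questions. How far has each new bond come when each path reaches its transition state? What barrier does each path show from the shared starting pair? And does the gap between them let us name one path over the other?

We begin with the substituted carbon to carbonyl carbon path. For our words on how far a bond has come, the bond orders are of Wiberg's kind, in the IAO basis, at B3LYP-D3(BJ)/def2-SVP. At its saddle point the optimised structure has lengths of 2.74 Å for C2-C9 and 1.98 Å for C5-C6 at the transition state of the substituted carbon to carbonyl carbon path. In terms of progress, C5-C6 has covered 32% of the way to its product bond order, and C2-C9 has covered 9% of the way to its product bond order.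

Now we swap the partners of C5 and walk the unsubstituted carbon to carbonyl carbon path. Its saddle point has lengths of 2.77 Å for C2-C6 and 1.95 Å for C5-C9 at the transition state of the unsubstituted carbon to carbonyl carbon path. Along the way to the product, C5-C9 has covered 34% of the way to its product bond order, and C2-C6 has covered 9% of the way to its product bond order.

Both paths start from the same two molecules, and we can now ask for their heights. One convention goes on the board for this: unless the sentence names something else, read every energy as electronic energy at ωB97M-V/def2-TZVP on geometries from B3LYP-D3(BJ)/def2-SVP in the gas phase and every barrier as measured from the separated molecules. What does each path come to? In the calculation, the barrier in electronic energy above the separated molecules at ωB97M-V/def2-TZVP//B3LYP-D3(BJ)/def2-SVP in the gas phase on the unsubstituted carbon to carbonyl carbon path, 7.3 kcal/mol, and that on the substituted carbon to carbonyl carbon path, 7.6 kcal/mol, are about the same. Set side by side as a gap, the barrier in electronic energy above the separated molecules at ωB97M-V/def2-TZVP//B3LYP-D3(BJ)/def2-SVP in the gas phase of the substituted carbon to carbonyl carbon path and that of the unsubstituted carbon to carbonyl carbon path lie 0.3 kcal/mol apart, which counts as about the same. On the question we opened with, the unsubstituted carbon to carbonyl carbon path and the substituted carbon to carbonyl carbon path lie too close to name a winner.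

What can we say of the transition states themselves? Where along its path does each one stand? The transition state is early in both paths. And which new bond has come further on each path, the one at C5 or the one at C2? Here, C5-C6 at the transition state of the substituted carbon to carbonyl carbon path, 1.98 Å, is shorter than C2-C9, 2.74 Å, and at the transition state of the substituted carbon to carbonyl carbon path, C5-C6 is further along than C2-C9. Then, C2-C6 at the transition state of the unsubstituted carbon to carbonyl carbon path, 2.77 Å, is longer than C5-C9, 1.95 Å, and C5-C9 is further along than C2-C6 at the transition state of the unsubstituted carbon to carbonyl carbon path.

What of the two products? The reaction energy in electronic energy between the separate, relaxed molecules of the two sides at ωB97M-V/def2-TZVP//B3LYP-D3(BJ)/def2-SVP in the gas phase on the unsubstituted carbon to carbonyl carbon path, -76.1 kcal/mol, and that on the substituted carbon to carbonyl carbon path, -76.0 kcal/mol, are about the same. We end with a second level of theory for both paths. The barrier in electronic energy above the separated molecules at B3LYP-D3(BJ)/def2-SVP in the gas phase on the unsubstituted carbon to carbonyl carbon path, 2.5 kcal/mol, and that on the substituted carbon to carbonyl carbon path, 2.8 kcal/mol, are about the same.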